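`C[NH:2][CH2:7]C#N`

Question: what does a second cyano group on C7 do to the barrier for shifting H7 from C7 to the neighbouring N2, and what does the saddle point look like in each case?

Read the structures as drawn. In `C[NH:2][CH2:7]C#N`, the hydrogen member, C7 is bonded to N2, to one cyano group, to H7 and to one further hydrogen. N2 bears a methyl group and a hydrogen of its own. In `C[NH:2][CH:7](C#N)C#N`, the cyano member, that further hydrogen on C7 is replaced by a second cyano group, and nothing else differs. The varied group therefore sits directly on a reacting atom, the carbon that gives up H7. In both members C7-H7 breaks and N2-H7 forms. The products, `C[NH2+:2][CH-:7]C#N` and `C[NH2+:2][C-:7](C#N)C#N`, are drawn with a positive formal charge on N2 and a negative one on C7, both within one molecule.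

The forecaster reasoned that the height of the barrier would depend mainly on how well the negative charge developing on C7 is taken up. It reasoned that two cyano groups would spread this charge over both nitrile units, and that the carbanion would gain much stability against one with a single cyano group. The forecaster thought that the saddle point would carry a good part of that charge, so the stabilisation should appear there almost as much as in the product. The forecaster expected the cyano member to have the clearly lower barrier, with a substantial fraction of the carbanion's stabilisation showing up in the gap.

For the energies, the level is ωB97X-D3/def2-TZVP in the gas phase and the energies are given in electronic energy, unless something else is named; a barrier is counted from the reactant as the data set optimised it. The energies at ωB97X-D3/def2-TZVP are those of the data set of Grambow, Pattanaik and Green; the set checked for each saddle point that the motion of the imaginary mode fits the bonds that change and reports no path followed down from any of them; bond orders, charges and any energy named at B3LYP-D3(BJ)/def2-SVP are ours, on the data set's geometries. On which member has which barrier: the blind forecast that the cyano member would have the lower barrier holds: the barrier in electronic energy at ωB97X-D3/def2-TZVP in the gas phase (above the reactant as the data set optimised it) for the cyano member, 59.2 kcal/mol, is lower than that for the hydrogen member, 70.7 kcal/mol. In the calculation the barrier in electronic energy at ωB97X-D3/def2-TZVP in the gas phase (above the reactant as the data set optimised it) of the cyano member lies 11.5 kcal/mol below that of the hydrogen member. The blind forecast of 12.0 kcal/mol for the gap by which the cyano member would lie below the other, both barriers taken in electronic energy at ωB97X-D3/def2-TZVP in the gas phase (above the reactant as the data set optimised it), came out 0.5 kcal/mol too large, which counts as a hit.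

Now the two saddle points, side by side. For the terms used, by bond order is meant the Wiberg bond order in the IAO basis, by charge the IAO charge, at B3LYP-D3(BJ)/def2-SVP on the data set's geometries. The computed structures show that the transition state is central in both members. For the two changing bonds and for the atoms H7 and N2, the two members are about the same in the share of its change in bond order that N2-H7 has made, the share of its change in bond order that C7-H7 has made, the charge on H7 and the charge on N2, all at the transition state. The group was changed on C7, and the atom to ask about next is C7 itself: the charge on C7 at the transition state of the cyano member, -0.23 e, is more positive than that at the transition state of the hydrogen member, -0.40 e. What remains is the product side of each step, where the reaction energy in electronic energy at ωB97X-D3/def2-TZVP in the gas phase (between the two sides as the data set optimised them) for the hydrogen member, 43.5 kcal/mol, is higher than that for the cyano member, 23.6 kcal/mol. At this level, the saddle point shows a smaller share of the product's stabilisation than the forecaster's guess of "almost as much" implied.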